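`C[C@:7]1(c2ccc(Br)cc2)[CH:9]=[CH:4][O:2]1`

In this case the substituents all sit on one ring carbon. C7 carries a methyl group and a phenyl ring with a bromine atom para to the point of attachment, and it is also bonded to O2 and to C9. Next to it, C9 bears one hydrogen and is joined by a double bond to C4, which bears one hydrogen as well and is bonded to O2. The ring of the reactant has four atoms, three of them carbon and one oxygen. Neither the methyl group nor the aryl ring belongs to that ring, and none of their bonds appears among those that change. C7 is a stereocentre as drawn.

The reaction as drawn is `C[C@:7]1(c2ccc(Br)cc2)[CH:9]=[CH:4][O:2]1>>C/[C:7](c1ccc(Br)cc1)=[CH:9]/[CH:4]=[O:2]`. As drawn, from left to right, this step is a four-electron ring opening of a 2H-oxete.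

Reading across the arrow, O2-C7 breaks. O2-C4 rises to a double bond and C9-C7 rises to a double bond, while C4-C9 drops to a single bond. All four bonds of the ring are involved: one breaks, and three stay as links between the same atoms. The drawn product is an open chain with an aldehyde group at C4. In it, C7 is a doubly bonded carbon and no longer a stereocentre. This discussion concerns one step of one molecule, and what the methyl group or the bromine contributes to its energies lies outside what the calculation shows.

The drawn structures leave several things open. How high is the climb from the reactant end? Where among the bond changes does the transition state lie? How much of O2-C7 remains there? Does the path run in a single stage or in several? And where does the product end stand relative to the reactant end?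

Throughout, energies are given in electronic energy at B3LYP-D3(BJ)/def2-SVP in the gas phase, unless something else is named, and a barrier is counted from the minimum at the reactant end of the path. Likewise, the bond orders are of Wiberg's kind, in the IAO basis.

The bond to watch along the path is O2-C7, the ring bond that breaks. At 2% of the stretch of the path in which the bonds change the electronic energy at B3LYP-D3(BJ)/def2-SVP in the gas phase is 5.9 kcal/mol above the minimum at the reactant end of the path, with O2-C7 at 1.54 Å (bond order 0.84).

Attention then moves to the top of the climb. There, the transition state lies at 69% of the stretch of the path in which the bonds change, and judged by how far the bond changes have come, the transition state is central. The ring bond that breaks is again the one to read at this point. At 69% of the stretch of the path in which the bonds change the electronic energy at B3LYP-D3(BJ)/def2-SVP in the gas phase is 21.4 kcal/mol above the minimum at the reactant end of the path, with O2-C7 at 2.08 Å (bond order 0.40). The step has a 21.4 kcal/mol barrier in electronic energy above the minimum at the reactant end of the path at B3LYP-D3(BJ)/def2-SVP in the gas phase, set beside a 26.2 kcal/mol barrier in electronic energy above the minimum at the reactant end of the path at ωB97M-V/def2-TZVP//B3LYP-D3(BJ)/def2-SVP in the gas phase.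

The breaking bond also has its own midpoint to locate within the stretch. O2-C7 reaches half of its change at 62% of the stretch of the path in which the bonds change. Seen whole, the path has a single stage.

On the product side of the transition state, the ring bond to look at remains the one that breaks. At 98% of the stretch of the path in which the bonds change the electronic energy at B3LYP-D3(BJ)/def2-SVP in the gas phase is 14.6 kcal/mol above the minimum at the reactant end of the path, with O2-C7 at 2.30 Å (bond order 0.13). At 98% of that stretch the path is not yet at its end: the energy there lies 40.9 kcal/mol above the minimum at the product end of the path. The step has a reaction energy in electronic energy between the minima at the two ends of the path at B3LYP-D3(BJ)/def2-SVP in the gas phase that comes to -26.3 kcal/mol.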